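`C/[C:7](C#N)=[N:1]/[CH:8]=[C:5](/C)N`

Which bonds have to be made and broken along C7, N1, C8 and C5 in `C/[C:7](C#N)=[N:1]/[CH:8]=[C:5](/C)N>>C[C:7]1(C#N)[N:1]=[CH:8][C:5]1(C)N`? A carbon-carbon bond forms, a carbon-nitrogen single bond becomes a double bond, a carbon-carbon double bond becomes a single bond and a carbon-nitrogen double bond becomes a single bond: this pattern the step shares with the other members of its class, steps that start from one molecule, all from a public data set, all recomputed at one level. In the steps of one class the same bonds change and the same ones share an atom; the members have at most 10 non-hydrogen atoms.

What is the reactant? It is a neutral open chain, with the reacting atoms linked in the order C7, N1, C8, C5. C7 bears a methyl group and a cyano group and has a double bond to N1. N1 has a single bond to C8. C8 bears one hydrogen and has a double bond to C5. C5 bears a methyl group and an amino group.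

Which bonds change between these atoms? One bond is new: C7-C5 forms, joining the two ends of the chain. Nothing is cut: C7-N1 drops to a single bond, C8-N1 rises to a double bond, and C5-C8 drops to a single bond.

What is new in the product? It is an isomer of the reactant with a ring through C7, N1, C8 and C5, and C8-N1 is the one double bond of that ring. C7 now bears methyl and cyano groups beside its ring bonds, C5 methyl and amino groups beside its ring bonds, C8 its hydrogen, and N1 nothing outside the ring.

The two barriers told here count from the minimum at the reactant end of the path; in this class one molecule passes through the saddle point; all at B3LYP-D3(BJ)/def2-SVP in the gas phase, the geometries and harmonic frequencies too. The zero-point energy is the vibrational energy left at absolute zero; the saddle point's share less the starting point's is added to the electronic barrier. For this step the calculation gives 42.2 kcal/mol in electronic energy and 41.1 kcal/mol with zero-point energy: its correction is -1.1 kcal/mol. Four in five of 190 counted steps of the class show a correction from -1.7 kcal/mol to -0.4 kcal/mol, median -0.9 kcal/mol; this step's correction lies inside that range. For a further step of the class: its electronic barrier less 0.9 kcal/mol, margin 0.8 kcal/mol: enough in at least four of five counted steps. What the median correction gives here, 41.3 kcal/mol, misses the computed 41.1 kcal/mol by 0.2 kcal/mol: inside the margin.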